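`Fc1ccccc1[C:10]1=[C:2](Cl)[C:7](=[O:5])[C:9](=[O:6])[O:4]1>>[O+:6]#[C-:9].Fc1ccccc1[C:10](=[O:4])[C:2](Cl)=[C:7]=[O:5]`

`Fc1ccc([C:10]2=[C:2](Cl)[C:7](=[O:5])[C:9](=[O:6])[O:4]2)cc1>>[O+:6]#[C-:9].Fc1ccc([C:10](=[O:4])[C:2](Cl)=[C:7]=[O:5])cc1`

Each of the two reactions drawn here, read from left to right, is a loss of carbon monoxide from a furan-2,3-dione to an alpha-oxoketene.

What stays the same in both reactions is the five-membered ring and the atoms that react in it. The ring runs from O4 through C9, C7, C2 and C10 back to O4. C9 carries O6 and is bonded to the ring oxygen O4, while C7 carries O5, and these two carbonyl carbons stand side by side. C2 bears a chlorine atom and is joined by a double bond to C10, which bears the fluorophenyl group. In the 2-fluorophenyl member and the 4-fluorophenyl member alike, two bonds break, O4-C9 and C9-C7, and no bond forms between atoms that were apart. The ring opens, and C9 departs with O6 as carbon monoxide, C9-O6 rising to a triple bond. In the remaining chain, O4-C10 rises to a double bond, C2-C10 drops to a single bond and C7-C2 rises to a double bond. The second product of each member is an alpha-oxoketene: C10 is a ketone carbon bearing O4, and C2, with its chlorine atom, links it to the ketene carbon C7, which holds O5.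

The one group that is changed is the fluorophenyl group on C10, by the place of its fluorine atom. C10 keeps its three neighbours while its two ring bonds change order. In the 2-fluorophenyl member, fluorine stands on the phenyl carbon adjacent to the one bonded to C10; in the 4-fluorophenyl member, it stands on the phenyl carbon opposite that one. In both members, the carbon bearing fluorine is further off, outside the reacting atoms.

Two barriers that lie 1.0 kcal/mol or less apart count as too close to call; a barrier means, for both members, the height above the reactant at its lowest located minimum; each structure is the one optimised in the gas phase, and the solvent model is laid on it by a single point; electronic energy and the level B3LYP-D3(BJ)/def2-SVP hold for every barrier here.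

In the gas phase one finds a barrier of 32.6 kcal/mol for the 2-fluorophenyl member and of 35.4 kcal/mol for the 4-fluorophenyl member, a gap of 2.8 kcal/mol with the 2-fluorophenyl member as the lower.

The 2-fluorophenyl member comes to a barrier of 34.1 kcal/mol in a conductor-like polarizable continuum model of toluene, the 4-fluorophenyl member to one of 37.0 kcal/mol; between the two lies a gap of 2.9 kcal/mol, the 2-fluorophenyl member being the lower.

The 2-fluorophenyl member's barrier moves by +1.5 kcal/mol from the gas phase to the conductor-like model of toluene, the 4-fluorophenyl member's by +1.6 kcal/mol; taken as the 4-fluorophenyl member's barrier less the 2-fluorophenyl member's, the gap is +2.8 kcal/mol in the gas phase and +2.9 kcal/mol in the conductor-like model of toluene, a move of 0.1 kcal/mol.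

Among 345 counted pairs that 238 reactions of the class form, the median size of a barrier's move is 1.6 kcal/mol, that of a gap's move 0.2 kcal/mol; 0.5 kcal/mol or less holds for eight of ten gaps; the order that is called in the gas phase, in 196 pairs, stands in the conductor-like model of toluene in 185, is turned round in none and is too close to call in 11; this pair is one of those counted.

Where a further pair of the class comes in, what the gap is in the gas phase serves as the estimate in the conductor-like model of toluene, and 0.5 kcal/mol is what eight of ten keep within; against a gap's 0.2 kcal/mol, a barrier's own median move is 1.6 kcal/mol: twice as much or more; these numbers are on the change of medium alone, not on how true the continuum model is.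

The gap of this pair moves by 0.1 kcal/mol, which lies within the 0.5 kcal/mol of eight in ten; the pair's order holds: the 2-fluorophenyl member has the lower barrier in the gas phase and in the conductor-like model of toluene.

How often such an estimate holds was counted on some computed cases of the class; for further cases it may hold less often.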